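`C=C/[CH:4]=[N+:6](\C)[CH2-:7].C[C:1]#[C:2]Br`

Let us write the bonds on the board, named by their atoms. C4-C1 forms and C7-C2 forms. Those are the two new carbon-carbon bonds, and nothing breaks outright. The first partner is `C=C/[CH:4]=[N+:6](\C)[CH2-:7]`: a cationic nitrogen N6 carrying a methyl group, flanked on one side by C4, which bears a vinyl group, and on the other by the methylene carbon C7, drawn with the negative charge. The second partner is `C[C:1]#[C:2]Br`, an alkyne with a methyl group on C1 and a bromine on C2. C4-N6 drops to a single bond, and C1-C2, drawn triple in the alkyne, ends as the double bond of the product `C=C[C@H:4]1[N:6](C)[CH2:7][C:2](Br)=[C:1]1C`. That product holds a ring of five atoms as drawn: C4, N6, C7, C2 and C1, with the vinyl group still hanging on C4.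

What do we want to know as we walk along? Where on the path does the transition state lie? How high is the climb to it? And do the two new bonds close together, or one after the other?

Two conventions go up in the corner of the board. On the bookkeeping of electrons, the charges are IAO charges and the bond orders are of Wiberg's kind, in the IAO basis. On the energies, what follows is electronic energy at B3LYP-D3(BJ)/def2-SVP in the gas phase wherever nothing else is named, with each barrier counted from the complex of the two partners.

We start with the shape of the whole path, and here the path has a single stage. As for the place of the saddle point, the transition state comes at 18% of the stretch of the path in which the bonds change. The reacting atoms there form a ring of five atoms. The calculation finds a barrier in electronic energy above the complex of the two partners at B3LYP-D3(BJ)/def2-SVP in the gas phase that comes to 4.6 kcal/mol. With the same geometries we also have a barrier in electronic energy above the complex of the two partners at ωB97M-V/def2-TZVP//B3LYP-D3(BJ)/def2-SVP in the gas phase that comes to 5.8 kcal/mol.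

Now we step just past the top and look at the two gaps, the one from the vinyl-bearing carbon to the methyl-bearing alkyne carbon and the one from the methylene carbon to the bromine-bearing carbon. 24% into the stretch of the path in which the bonds change, the electronic energy at B3LYP-D3(BJ)/def2-SVP in the gas phase stands at 4.3 kcal/mol above the complex of the two partners; C4-C1 is 2.72 Å long (bond order 0.15), C7-C2 is 2.34 Å long (0.26).

The question of sequence is the next thing on the board, and we let the computed bond orders speak. Along the path C4-C1 lags behind C7-C2. To pin that to positions, C7-C2 is half changed at 38% of the stretch of the path in which the bonds change, while C4-C1 is half changed at 65% of that stretch.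

What remains is the product end of the stretch. There we look at the same two contacts again, and at where the energy stands once the ring is all but closed. 98% into the stretch of the path in which the bonds change, the electronic energy at B3LYP-D3(BJ)/def2-SVP in the gas phase stands at 54.8 kcal/mol below the complex of the two partners; C4-C1 is 1.67 Å long (bond order 0.88), C7-C2 is 1.53 Å long (0.99).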